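The cyclopropane core, the amide and both aryl groups stay the same on either side of this step, and every bond remains in place: `C1CCC(CC1)[C:5]1([CH:3]2[CH2:7][CH2:6][CH2:4][CH2:2][CH2:1]2)[C@@H](C(Nc2c(OCC)ccc(Cl)c2)=O)[C@H]1c1ccc(S(=O)(=O)N)cc1`.

What happens here is a cyclohexane ring moving out of its chair.

The ring in motion runs C3-C7-C6-C4-C2-C1, and only C3 carries a substituent. That substituent is C5, a cyclopropane carbon that also bears a second cyclohexane ring, which places the ring beside a fully substituted carbon.

The neural network potential OrbMol v2 provided both geometries and energies.

The other cyclopropane carbons hold the remaining groups. One bears the amide carbonyl, whose nitrogen sits on a benzene ring with ethoxy and chloro substituents, and the other bears a benzene ring with a sulfonamide group at its para position.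

The drawing leaves the shape open. Which chair does the ring leave, the one with C5 on C3 axial or the one with it equatorial? What form does the ring reach, and how does its puckering amplitude run across the three points? What is the barrier, and where does the end lie? Does the step carry through to the other chair?

The chair is the one in which C5 on C3 is equatorial. From the chair the ring goes over to a twist-boat. The ring's puckering amplitude reads 0.61 Å at the top of the barrier, against 0.58 Å in the chair and 0.80 Å in the twist-boat.

The energies complete the account.

Counting starts at the starting form, in gas-phase electronic energy.

The ring crosses an 11.4 kcal/mol barrier.

The barrier comes from a single initial conformer.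

The end lies 6.6 kcal/mol above the start. The twist-boat faces 4.8 kcal/mol for the reverse step.

The potential approximates ωB97M-V/def2-TZVPD.

All of these values belong to the labelled ring, followed from C3 around to C1.

The opposite chair lies beyond this step and was not calculated.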